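How much of the two new bonds is actually there at the top of the barrier, and what does reaching that point cost? Start with the drawing, the only thing that can be trusted before any calculation: `Clc1cccc([N:9]=[N+:5]=[N-:6])c1.FC(F)C[C:1]#[CH:3]>>FC(F)C[c:1]1[n:9](-c2cccc(Cl)c2)[n:5][n:6][cH:3]1`.

The step drawn here, read from left to right, is a 1,3-dipolar cycloaddition of an azide to an alkyne.

Partner A is `[N-:6]=[N+:5]=[N:9]c1cccc(Cl)c1`, which bears N5, N6 and N9, and partner B is `[CH:3]#[C:1]CC(F)F`, which bears C1 and C3.

Partner A is drawn with a positive charge on N5 and a negative charge on N6. Two bonds form. N9, the nitrogen bonded to the chlorinated benzene ring, has to bond to C1, which carries a methylene group with the difluoromethyl end beyond it. N6, the terminal nitrogen, has to bond to C3, which carries hydrogen. The product has a ring of five atoms. The drawing leaves the rest open. How long are the forming bonds at the transition state? How far has each one come? What happens meanwhile to the bonds already in place?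

Lengths come first, and the optimised saddle point has 2.25 Å for N9-C1 and 2.09 Å for N6-C3 at the transition state. For scale, the calculation has N9-C1 at 1.37 Å at the product end of the path and N6-C3 at 1.36 Å. Lengths are one measure; the other is bond order, and by bond order is meant the Wiberg bond order in the IAO basis, by charge the IAO charge, at B3LYP-D3(BJ)/def2-SVP. N9-C1 stands at 20% of its change in bond order at the transition state, and N6-C3 stands at 26% of its change in bond order. On average the two forming bonds stand at 23% of their change in bond order.

And N9-N5, N5-N6 and C1-C3? The same structure has a bond order of 1.41 for N9-N5, a bond order of 2.11 for N5-N6 and a bond order of 2.52 for C1-C3.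

Where between reactants and product does this structure lie? This is an early transition state, and the path has a single stage.

A sceptic now wants the price. Energies enter here: unless the sentence names something else, read every energy as electronic energy at ωB97M-V/def2-TZVP on geometries from B3LYP-D3(BJ)/def2-SVP in the gas phase and every barrier as measured from the separated molecules. What does it take to bend each partner into shape? The electronic distortion energy of partner B at B3LYP-D3(BJ)/def2-SVP in the gas phase, 8.3 kcal/mol, is smaller than that of partner A, 19.5 kcal/mol. Once both are bent, what passes between them? The calculation finds an electronic interaction energy of -14.0 kcal/mol between the two distorted partners at the transition state at B3LYP-D3(BJ)/def2-SVP in the gas phase.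

How high is the barrier, then? The answer is a barrier of 19.7 kcal/mol in electronic energy above the separated molecules at ωB97M-V/def2-TZVP//B3LYP-D3(BJ)/def2-SVP in the gas phase. And where does the step end? Its close is a reaction energy that comes to -70.7 kcal/mol in electronic energy between the separate, relaxed molecules of the two sides at ωB97M-V/def2-TZVP//B3LYP-D3(BJ)/def2-SVP in the gas phase.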